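Which bonds have to be made, and which broken? Read them off the reaction as drawn: `C[C:5]#[N+:6][CH2-:3].CCC[C:7]#[C:8]C>>CCC[C:7]1=[C:8](C)[C:5](C)=[N:6][CH2:3]1`. Two new bonds have to form, C5-C8 and C3-C7, and no bond breaks. C3 is the methylene end of `[CH2-:3][N+:6]#[C:5]C`, and C5 carries that molecule's methyl group. In `C[C:8]#[C:7]CCC`, C7 bears the propyl chain and C8 a methyl group. The triple bonds C8-C7 and C5-N6 are drawn as double bonds in the product. The product `CCCC1=C(C)C(C)=NC1` is a five-membered ring containing one nitrogen.

The step drawn here, read from left to right, is a 1,3-dipolar cycloaddition of a nitrile ylide to an alkyne.

A sceptic hearing of "the barrier" has to ask several things. What kind of energy is meant? From which starting point is it counted? And does the number stay put when the method changes? For a start, what follows is electronic energy at ωB97M-V/def2-TZVP on geometries from B3LYP-D3(BJ)/def2-SVP in the gas phase wherever nothing else is named, with each barrier counted from the separated molecules. On that convention the step faces a barrier in electronic energy above the separated molecules at ωB97M-V/def2-TZVP//B3LYP-D3(BJ)/def2-SVP in the gas phase that comes to 11.4 kcal/mol.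

Is the separated pair the right zero to count from? The two partners can also meet in a complex at the reactant end of the path, and that complex is a starting point of its own. From there the climb comes out as a barrier in electronic energy above the complex of the two partners at ωB97M-V/def2-TZVP//B3LYP-D3(BJ)/def2-SVP in the gas phase that comes to 15.8 kcal/mol. Both numbers belong to one saddle point. How far apart do the two zeros lie? Counted from the complex of the two partners the barrier in electronic energy at B3LYP-D3(BJ)/def2-SVP in the gas phase is 5.8 kcal/mol higher than counted from the separated molecules. One caution: in a basis of this size each partner borrows the other's basis functions once the two are close, which lowers the complex and the transition state by a few kcal/mol against the separated molecules (basis-set superposition).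

The next thing to know concerns the method. Leave every structure untouched and change only the way its energy is evaluated: what happens to the barrier? With the saddle point and the minima on both sides kept as optimised at B3LYP-D3(BJ)/def2-SVP, the barrier in electronic energy above the separated molecules in the gas phase comes to 8.8 kcal/mol at B3LYP-D3(BJ)/def2-SVP, 10.9 kcal/mol at M06-2X/6-311+G(d,p), 9.2 kcal/mol at M06-2X/6-31G(d), 11.7 kcal/mol at ωB97X-D/6-311+G(d,p) and 11.4 kcal/mol at ωB97M-V/def2-TZVP. Each of these values can be set against the method that produced the geometries. For the first comparison, going from B3LYP-D3(BJ)/def2-SVP to M06-2X/6-311+G(d,p)//B3LYP-D3(BJ)/def2-SVP, in electronic energy in the gas phase, raises the barrier, counted from the separated molecules, by 2.1 kcal/mol. Next, going from B3LYP-D3(BJ)/def2-SVP to M06-2X/6-31G(d)//B3LYP-D3(BJ)/def2-SVP, in electronic energy in the gas phase, moves the barrier, counted from the separated molecules, by 0.4 kcal/mol, which counts as about the same. Finally, going from B3LYP-D3(BJ)/def2-SVP to ωB97X-D/6-311+G(d,p)//B3LYP-D3(BJ)/def2-SVP, in electronic energy in the gas phase, raises the barrier, counted from the separated molecules, by 2.9 kcal/mol.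

One question remains: where does the step lead once the ring has closed? The step has a reaction energy of -84.7 kcal/mol in electronic energy between the minima at the two ends of the path at B3LYP-D3(BJ)/def2-SVP in the gas phase. The path carries a reaction energy of -90.1 kcal/mol in electronic energy between the minima at the two ends of the path at ωB97M-V/def2-TZVP//B3LYP-D3(BJ)/def2-SVP in the gas phase.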